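`Cl[c:5]1o[cH:9][cH:7][cH:3]1.NC(=O)[CH:6]=[CH2:1]`

Six atoms carry every change in this step: C5, C3, C7 and C9 of `Cl[c:5]1o[cH:9][cH:7][cH:3]1`, and C6 and C1 of `NC(=O)[CH:6]=[CH2:1]`. At the saddle point these reacting atoms form a ring of six, in the endo arrangement. What has to happen inside that ring can be read from the product `NC(=O)[C@@H:6]1[C@@:5]2(Cl)O[C@H:9]([CH:7]=[CH:3]2)[CH2:1]1`. C5-C6 forms, and C9-C1 forms. C3-C7 rises to a double bond. C5-C3 drops to a single bond, C7-C9 drops to a single bond, and C6-C1 drops to a single bond. C5 keeps its chlorine and C6 keeps its amide group, and the ring oxygen still joins C5 and C9 in the product.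

The geometries of the saddle point and of the minima on both sides were optimised at B3LYP-D3(BJ)/def2-SVP; every other level named below is a single point on those geometries. How high is the barrier, then? And how far does that number depend on the level that is asked? A sceptic wants the convention settled at the outset: what follows is electronic energy at B3LYP-D3(BJ)/def2-SVP in the gas phase wherever nothing else is named, with each barrier counted from the separated molecules.

What does keeping the basis set and changing the rest of the level do? Here in electronic energy in the gas phase, the change from B3LYP-D3(BJ)/def2-SVP to ωB97X-D/def2-SVP//B3LYP-D3(BJ)/def2-SVP raises the barrier, counted from the separated molecules, by 2.9 kcal/mol. And with the other basis set as well? In that case in electronic energy in the gas phase, the change from B3LYP-D3(BJ)/def2-SVP to ωB97X-D/def2-TZVP//B3LYP-D3(BJ)/def2-SVP raises the barrier, counted from the separated molecules, by 6.7 kcal/mol.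

Now the barriers themselves, in the same order of levels. The geometry's own level yields a barrier in electronic energy above the separated molecules at B3LYP-D3(BJ)/def2-SVP in the gas phase that comes to 12.2 kcal/mol. Next stands a barrier in electronic energy above the separated molecules at ωB97X-D/def2-SVP//B3LYP-D3(BJ)/def2-SVP in the gas phase that comes to 15.1 kcal/mol. The third entry is a barrier in electronic energy above the separated molecules at ωB97X-D/def2-TZVP//B3LYP-D3(BJ)/def2-SVP in the gas phase that comes to 18.9 kcal/mol.

What remains to be asked is where the product lies. The calculation finds a reaction energy of -15.9 kcal/mol in electronic energy between the separate, relaxed molecules of the two sides at B3LYP-D3(BJ)/def2-SVP in the gas phase. The second level has a reaction energy of -20.9 kcal/mol in electronic energy between the separate, relaxed molecules of the two sides at ωB97X-D/def2-SVP//B3LYP-D3(BJ)/def2-SVP in the gas phase. The third has a reaction energy of -15.7 kcal/mol in electronic energy between the separate, relaxed molecules of the two sides at ωB97X-D/def2-TZVP//B3LYP-D3(BJ)/def2-SVP in the gas phase.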